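The forecaster could see the structures, the bonds that change, the level and the medium; it could see no number of the calculation. The step as drawn is `C1CC[S:4]C1.CC[C@H](C)[CH2:5][Cl:9]>>CC[C@H](C)[CH2:5][S+:4]1CCCC1.[Cl-:9]`.

As drawn, from left to right, this step is a bimolecular alkylation of a sulfide by an alkyl halide to a sulfonium salt.

In the drawing, partner A is `C1CC[S:4]C1`, which bears S4, and partner B is `CC[C@H](C)[CH2:5][Cl:9]`, which bears C5 and Cl9. S4-C5 forms and C5-Cl9 breaks. C5 is a methylene carbon bonded to Cl9, and its neighbour is a stereocentre bearing a methyl and an ethyl group. Partner A is a ring of five atoms.

What barrier could be read from these structures alone? The forecaster reasoned that the branch next to C5 would raise the barrier over that of an unbranched chloride. It judged chloride an adequate leaving group. The forecaster argued that two neutral partners give ions here, and that this separation of charge would cost electronic energy even in a polar medium. The forecaster inferred its figure for the barrier from these points.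

What shape should the transition state have? The forecaster expected C5-Cl9 to be stretched beyond its normal length. The forming sulfur-carbon bond should likewise be stretched beyond a normal single bond. The forecaster judged the transition state central because both distances would be comparably extended and the charge would be largely developed.

Does the path make any stop on the way? Along the path the bonds change in one stage.

How high is the barrier? What follows is electronic energy at ωB97M-V/def2-TZVP on geometries from B3LYP-D3(BJ)/ma-def2-SVP (with p functions on hydrogen) in a conductor-like polarizable continuum model of acetonitrile wherever nothing else is named, with each barrier counted from the complex of the two partners; the geometries were optimised in that medium too. In the calculation, the barrier in electronic energy above the complex of the two partners in a conductor-like polarizable continuum model of acetonitrile, always with the saddle point and the minima on both sides as optimised at B3LYP-D3(BJ)/ma-def2-SVP (with p functions on hydrogen), comes to 17.6 kcal/mol at B3LYP-D3(BJ)/ma-def2-SVP (with p functions on hydrogen), 19.3 kcal/mol at B3LYP-D3(BJ)/def2-TZVP, 23.1 kcal/mol at PBE0-D3(BJ)/def2-TZVP, 26.2 kcal/mol at ωB97X-D/def2-TZVP and 25.7 kcal/mol at ωB97M-V/def2-TZVP. The blind forecast of 25.0 kcal/mol for the barrier in electronic energy above the complex of the two partners at ωB97M-V/def2-TZVP//B3LYP-D3(BJ)/ma-def2-SVP (with p functions on hydrogen) in a conductor-like polarizable continuum model of acetonitrile came out 0.7 kcal/mol too low, which counts as a hit.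

How do the two ends of the path compare? The computed profile arrives at a reaction energy in electronic energy between the minima at the two ends of the path at ωB97M-V/def2-TZVP//B3LYP-D3(BJ)/ma-def2-SVP (with p functions on hydrogen) in a conductor-like polarizable continuum model of acetonitrile that comes to -4.4 kcal/mol.

How long are the two bonds at the saddle point? For the new bond, the optimised structures have S4-C5 measuring 1.84 Å at the product end of the path and S4-C5 measuring 2.53 Å at the transition state. The forecast of 2.40 Å for S4-C5 came out 0.13 Å too short, which counts as a hit. For the bond to chlorine, they have C5-Cl9 measuring 1.84 Å at the reactant end of the path and C5-Cl9 measuring 2.47 Å at the transition state. The forecast of 2.40 Å for C5-Cl9 came out 0.07 Å too short, which counts as a hit. The three reacting atoms span an angle S4-C5-Cl9 of 156° at the transition state.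

What does reaching this geometry cost each partner? The electronic distortion energy of partner B at B3LYP-D3(BJ)/ma-def2-SVP (with p functions on hydrogen) in a conductor-like polarizable continuum model of acetonitrile, 24.8 kcal/mol, is larger than that of partner A, 0.1 kcal/mol. Set against that stands an electronic interaction energy of -12.0 kcal/mol between the two distorted partners at the transition state at B3LYP-D3(BJ)/ma-def2-SVP (with p functions on hydrogen) in a conductor-like polarizable continuum model of acetonitrile.

Which pair of frontier orbitals stands closer? The gap from the HOMO of partner A to the LUMO of partner B at B3LYP-D3(BJ)/ma-def2-SVP (with p functions on hydrogen), 6.3 eV, is smaller than the gap from the HOMO of partner B to the LUMO of partner A at B3LYP-D3(BJ)/ma-def2-SVP (with p functions on hydrogen), 8.5 eV.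

How is charge shared out between the partners? By bond order is meant the Wiberg bond order in the IAO basis, by charge the IAO charge, at B3LYP-D3(BJ)/ma-def2-SVP (with p functions on hydrogen). The calculation sets a charge of -0.03 e on S4 at the reactant end of the path beside a charge of 0.19 e on S4 at the transition state. On the chlorine side there is a charge of -0.20 e on Cl9 at the reactant end of the path beside a charge of -0.69 e on Cl9 at the transition state. Counted by whole partners, partner A has given up 0.30 e of charge at the transition state, and partner B has taken up 0.30 e of charge at the transition state.

How far have the bonds come at the saddle point? The optimised structure carries an S4-C5 bond order of 0.38 at the transition state and a C5-Cl9 bond order of 0.38. S4-C5 has made 40% of its change in bond order, and C5-Cl9 has made 60% of its change in bond order. On average the two forming and breaking bonds stand at 50% of their change in bond order. The blind forecast that the transition state would be central holds: the transition state is central.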